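Which bonds have to break, and which have to change order, in `C[C:9]1=[C:1](c2ccco2)[CH2:5][C:3](=[O:6])[CH2:4]1>>C[C:9]([C:1](c1ccco1)=[CH2:5])=[CH2:4].[C-:3]#[O+:6]`? The ring has five members, and C3, the carbon that carries O6, stands between C5 and C4. C5-C3 breaks and C4-C3 breaks. C5-C1 rises to a double bond, and C9-C4 rises to a double bond. C1-C9 drops to a single bond, and C3-O6 rises to a triple bond. The furan ring on C1 and the methyl group on C9 stay in place as drawn.

As drawn, from left to right, this step is a cheletropic loss of carbon monoxide from a cyclic ketone to a diene.

The saddle point and the minima on both sides were optimised at B3LYP-D3(BJ)/def2-SVP, and every other level below is a single point on those geometries. What has to be known? How high is the saddle point of this step? What separates the two sides in energy? And what does each of these numbers come to at the other levels?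

The terms of every number come now: unless something else is named, an energy here is an electronic energy at B3LYP-D3(BJ)/def2-SVP in the gas phase, and a barrier is counted from the reactant at its lowest located minimum. The first question has its answer in a barrier of 58.1 kcal/mol in electronic energy above the reactant at its lowest located minimum at B3LYP-D3(BJ)/def2-SVP in the gas phase. For the step as a whole, the calculation has a reaction energy of 35.7 kcal/mol in electronic energy between the separate, relaxed molecules of the two sides at B3LYP-D3(BJ)/def2-SVP in the gas phase.

Does a number like this belong to one level alone? The sceptic changes one part of the name at a time. Take the basis set first. The saddle point now stands at a barrier of 56.1 kcal/mol in electronic energy above the reactant at its lowest located minimum at B3LYP-D3(BJ)/6-31G(d)//B3LYP-D3(BJ)/def2-SVP in the gas phase. The step as a whole carries a reaction energy of 35.1 kcal/mol in electronic energy between the separate, relaxed molecules of the two sides at B3LYP-D3(BJ)/6-31G(d)//B3LYP-D3(BJ)/def2-SVP in the gas phase. Going from B3LYP-D3(BJ)/def2-SVP to B3LYP-D3(BJ)/6-31G(d)//B3LYP-D3(BJ)/def2-SVP, in electronic energy in the gas phase, lowers the barrier, counted from the reactant at its lowest located minimum, by 2.0 kcal/mol.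

What remains if the name loses its added term, on that same basis set? The saddle point comes with a barrier of 57.3 kcal/mol in electronic energy above the reactant at its lowest located minimum at B3LYP/6-31G(d)//B3LYP-D3(BJ)/def2-SVP in the gas phase. The two sides stand at a reaction energy of 32.2 kcal/mol in electronic energy between the separate, relaxed molecules of the two sides at B3LYP/6-31G(d)//B3LYP-D3(BJ)/def2-SVP in the gas phase. Going from B3LYP-D3(BJ)/def2-SVP to B3LYP/6-31G(d)//B3LYP-D3(BJ)/def2-SVP, in electronic energy in the gas phase, moves the barrier, counted from the reactant at its lowest located minimum, by 0.7 kcal/mol, which counts as about the same.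

And with another functional on that basis set? The calculation here arrives at a barrier of 58.8 kcal/mol in electronic energy above the reactant at its lowest located minimum at M06-2X/6-31G(d)//B3LYP-D3(BJ)/def2-SVP in the gas phase. For the whole step there is a reaction energy of 33.0 kcal/mol in electronic energy between the separate, relaxed molecules of the two sides at M06-2X/6-31G(d)//B3LYP-D3(BJ)/def2-SVP in the gas phase. Going from B3LYP-D3(BJ)/def2-SVP to M06-2X/6-31G(d)//B3LYP-D3(BJ)/def2-SVP, in electronic energy in the gas phase, moves the barrier, counted from the reactant at its lowest located minimum, by 0.7 kcal/mol, which counts as about the same.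

One name is left, and both of its parts are new. What does the saddle point come to there? The answer is a barrier of 62.8 kcal/mol in electronic energy above the reactant at its lowest located minimum at ωB97X-D/6-311+G(d,p)//B3LYP-D3(BJ)/def2-SVP in the gas phase. The whole step stands at a reaction energy of 32.8 kcal/mol in electronic energy between the separate, relaxed molecules of the two sides at ωB97X-D/6-311+G(d,p)//B3LYP-D3(BJ)/def2-SVP in the gas phase. Going from B3LYP-D3(BJ)/def2-SVP to ωB97X-D/6-311+G(d,p)//B3LYP-D3(BJ)/def2-SVP, in electronic energy in the gas phase, raises the barrier, counted from the reactant at its lowest located minimum, by 4.8 kcal/mol.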